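In the reaction `C(=O)([C@@](C(F)(F)F)(C[C:6](C(=O)O)=[CH2:9])O)O.C1CCC[CH:8]C1>>OC(=O)[C@@](O)(C(F)(F)F)C[C:6](C(O)=O)[CH2:9][CH:8]1CCCCC1`, C9 is a bare methylene end, while C6, its partner in the double bond, carries a carboxylic acid group and a methylene link to a carbon bearing hydroxyl, carboxylic acid and trifluoromethyl groups. C8 is the radical centre of the cyclohexyl radical `C1CCC[CH:8]C1`. What happens here is an addition of a carbon radical at the unsubstituted end of an alkene that bears a carbonyl group. The new bond is C9-C8, while C9-C6 falls to a single bond, and the product as drawn has its unpaired electron on C6. The drawn structures leave open the length of the forming bond and the height of the barrier.

The forecaster pictured the cyclohexyl radical donating into a low-lying acceptor orbital of the polarised alkene. Attack at the unsubstituted C9 should cost little. The forecaster argued that a strongly exothermic step should have an early transition state with a long forming bond. It reasoned that weak contacts between the ring and the acid groups bind the partners, and it concluded that a barrier counted from that bound pair should be larger than one counted from separated species.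

The transition state shows a C9-C8 separation of 2.37 Å at the saddle point. On that length, the forecast of 2.32 Å for C9-C8 was 0.05 Å too short. The alkene bond shows C9-C6 of length 1.33 Å in the path's first minimum, next to a C9-C6 distance of 1.35 Å at the saddle point. The product structure has a C9-C8 length of 1.55 Å at the product end of the path and a C9-C6 distance of 1.49 Å at the path's end.

The remaining question is the height of the step. The energies and coordinates were taken from a neural network potential, OrbMol v2. For the energies, the zero is the two partners' complex, in gas-phase electronic energy. The calculation yields a barrier that comes to 1.8 kcal/mol. The blind guess of 7.0 kcal/mol for the barrier proved 5.2 kcal/mol too high. Over the whole step there is a reaction energy that comes to -30.9 kcal/mol from start to end of the path. The start is one located arrangement of the partners, in one conformer, which need not be the lowest. The potential mimics ωB97M-V with def2-TZVPD.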